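What did the forecaster have to go on? It saw the structures, the bonds that change, the level and the medium. What it could not see was any energy, any length or any charge from the calculation. The step as drawn is `O=[C:4]([CH:2]=[N+:7]=[N-:5])[CH2:9]CF>>[N:5]#[N:7].O=[C:4]=[CH:2][CH2:9]CF`. The step drawn here, read from left to right, is a Wolff rearrangement.

Read the left side atom by atom. C2 carries one hydrogen and the diazo group, bonded through N7, with N5 at the far end. C2 is also bonded to the carbonyl carbon C4, and C4 carries C9, the first carbon of the fluoroethyl chain. On the right, N7 and N5 have left as dinitrogen, C9 is bonded to C2, and C4 is the central carbon of a ketene. So C9-C2 forms, C9-C4 breaks, C2-N7 breaks, C4-C2 rises to a double bond, and N7-N5 rises to a triple bond. The chain moves from one carbon to its neighbour while the nitrogen goes. What has to be known is how those motions share out at the top of the climb, and how high that top is.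

The forecaster reasoned that the departure of dinitrogen would be the driving motion. It expected the migration of C9 to lag behind that departure. The forecaster pictured C9 bridging C4 and C2 at the transition state. It expected C9-C2 to be still long there. It expected C9-C4 to be stretched only moderately from a normal single bond. The forecaster judged that loss of the leaving group would dominate the reaction coordinate. It concluded that the transition state would be early because the shift would only be beginning. The forecaster argued that an alkyl group on C4 should migrate more readily than hydrogen (a mistake, since hydrogen migrates more readily than alkyl in a Wolff rearrangement) and less readily than an aryl group. The forecaster inferred a figure for the barrier from that ranking.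

Now the calculation, one question at a time. Does the path pause anywhere on its way across? The calculation finds a single imaginary frequency of 271i cm-1, and the path has a single stage.

How close does C9 come to C2? The optimised structures have C9-C2 at 1.51 Å at the product end of the path and C9-C2 at 2.21 Å at the transition state. The forecast of 2.10 Å for C9-C2 is 0.11 Å shorter than the calculated value and counts as a hit.

And what of the bond that C9 has to leave? Here the pair is C9-C4 at 1.53 Å at the reactant end of the path and C9-C4 at 1.60 Å at the transition state. The forecast of 1.66 Å for C9-C4 is 0.06 Å longer than the calculated value and counts as a hit.

The link to the nitrogen still needs its numbers, and they are C2-N7 at 1.31 Å at the reactant end of the path and C2-N7 at 2.22 Å at the transition state.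

Distances give one measure, and a second enters here: by bond order is meant the Wiberg bond order in the IAO basis, by charge the IAO charge, at B3LYP-D3(BJ)/def2-SVP. How much of each change is done? The forming and breaking bonds appear as C9-C2 with a bond order of 0.18 at the transition state, C9-C4 with a bond order of 0.79 and C2-N7 with a bond order of 0.20. The two remaining bonds of the step show C4-C2 with a bond order of 1.36 and N7-N5 with a bond order of 2.96. Set against their own start and finish, the first pair gives this: C9-C2 stands at 18% of its change in bond order, and C9-C4 stands at 18% of its change in bond order. For the nitrogen link, C2-N7 stands at 85% of its change in bond order. C2-N7 is further along than C9-C2 at the transition state, and at the transition state, C2-N7 is further along than C9-C4.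

Which motion carries the crossing itself? C2-N7 makes up 70% of the stretching of the three forming and breaking bonds in the imaginary mode; C9-C2 makes up 25% of the stretching of the three forming and breaking bonds in the imaginary mode; C9-C4 makes up 5% of the stretching of the three forming and breaking bonds in the imaginary mode. One average remains to be taken: the three forming and breaking bonds have made 41% of their change in bond order on average at the transition state. The blind forecast that the transition state would be early does not hold: this is a central transition state.

Where does the charge stand? At the departing nitrogen the calculation pairs N7 with a charge of 0.26 e at the reactant end of the path with N7 with a charge of 0.05 e at the transition state. At the carbon it leaves, the pair is C2 with a charge of -0.29 e at the reactant end of the path and C2 with a charge of -0.22 e at the transition state.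

That leaves the energy, and its terms come first: energies are given in electronic energy at ωB97M-V/def2-TZVP//B3LYP-D3(BJ)/def2-SVP in the gas phase, unless something else is named, and a barrier is counted from the reactant at its lowest located minimum. For the whole step the calculation has a reaction energy in electronic energy between the separate, relaxed molecules of the two sides at ωB97M-V/def2-TZVP//B3LYP-D3(BJ)/def2-SVP in the gas phase that comes to -33.5 kcal/mol. Does the surrounding medium enter into the climb? Going from the gas phase to the SMD (solvation model based on density) continuum model of acetonitrile at B3LYP-D3(BJ)/def2-SVP, in electronic energy, moves the barrier, counted from the reactant at its lowest located minimum, by 0.2 kcal/mol, which counts as about the same. Going from the gas phase to the SMD (solvation model based on density) continuum model of toluene at B3LYP-D3(BJ)/def2-SVP, in electronic energy, moves the barrier, counted from the reactant at its lowest located minimum, by 0.7 kcal/mol, which counts as about the same.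

How high, then, is the climb? On the geometries optimised at B3LYP-D3(BJ)/def2-SVP, the saddle point's and those of the minima on both sides, the barrier in electronic energy above the reactant at its lowest located minimum in the gas phase comes to 44.6 kcal/mol at B3LYP-D3(BJ)/def2-SVP, 41.6 kcal/mol at B3LYP/6-31G(d), 41.9 kcal/mol at B3LYP-D3(BJ)/6-31G(d), 41.0 kcal/mol at M06-2X/6-31G(d) and 33.2 kcal/mol at ωB97M-V/def2-TZVP. The blind forecast of 30.0 kcal/mol for the barrier in electronic energy above the reactant at its lowest located minimum at ωB97M-V/def2-TZVP//B3LYP-D3(BJ)/def2-SVP in the gas phase lies 3.2 kcal/mol under the calculated value.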